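The forecaster thought of these two molecules at once as a three-atom unit and a two-atom unit. Let us put them on the board: `C[C:8](C)=[S+:7][O-:5].Fc1cc(F)cc([C:9]#[CH:1])c1>>C[C:8]1(C)[S:7][O:5][CH:1]=[C:9]1c1cc(F)cc(F)c1`. As drawn, from left to right, this step is a 1,3-dipolar cycloaddition of a sulfine (a thiocarbonyl oxide) to an alkyne. Partner A is `C[C:8](C)=[S+:7][O-:5]`, which bears O5, S7 and C8, and partner B is `[CH:1]#[C:9]c1cc(F)cc(F)c1`, which bears C1 and C9.

Let us read the drawing slowly. C8 and O5 stand at the two ends of a chain that runs through S7, and C8 bears two methyl groups. C9 and C1 are the alkyne carbons. C9 bears the ring with its two fluorine atoms, and C1 bears a hydrogen. The bonds C8-C9 and O5-C1 form, so a ring of five atoms closes.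

The forecaster reasoned that the negatively charged O5 would be the nucleophilic end. It reasoned that C8 would be the electrophilic end, and that its two methyl groups would stand in the way. The forecaster argued that the ring with its two fluorine atoms would pull electrons from the alkyne, and that C1 would be the electrophilic site. The forecaster concluded that O5-C1 would run shorter than C8-C9 at the transition state. The forecaster thought that a sulfine would be a mediocre dipole, and that an alkyne would be a poor partner for it. It expected the methyl groups and the aryl ring to add further cost, and it expected all of this to show in the barrier from the complex. The forecaster pictured both new bonds still long and the triple bond only partly disrupted. It thought that C8 would not yet be pyramidal, and it expected a central transition state.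

Now we open the calculation and go to the saddle point. The structure there has a single imaginary frequency of 471i cm-1. Take the new carbon-carbon contact: the optimised geometry has a C8-C9 distance of 2.51 Å at the transition state. The forecast of 2.35 Å for C8-C9 was 0.16 Å too short. Now the new carbon-oxygen contact, where the same geometry has an O5-C1 distance of 1.87 Å. The forecast of 2.05 Å for O5-C1 was 0.18 Å too long. For scale, the path ends with a C8-C9 distance of 1.54 Å at the product end of the path and an O5-C1 distance of 1.35 Å.

Lengths are one measure, and we want a second one beside them. Charges are IAO charges and bond orders are Wiberg bond orders in the IAO basis, at B3LYP-D3(BJ)/def2-SVP. With that on the board, how far have the bonds come? The two new contacts carry C8-C9 with a bond order of 0.23 at the transition state and O5-C1 with a bond order of 0.45. Among the bonds already there we have C8-S7 with a bond order of 1.34, C9-C1 with a bond order of 2.37 and S7-O5 with a bond order of 1.07. C8-C9 stands at 24% of its change in bond order, and O5-C1 stands at 40% of its change in bond order. Taking the pair as one, on average the two forming bonds stand at 32% of their change in bond order. The blind forecast that the transition state would be central does not hold: this is an early transition state.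

What passes between the two molecules at this point? Between the partners, partner A has given up 0.08 e of charge at the transition state, and partner B has taken up 0.08 e of charge at the transition state. On the frontier orbitals, the gap from the HOMO of partner B to the LUMO of partner A at B3LYP-D3(BJ)/def2-SVP, 5.2 eV, is larger than the gap from the HOMO of partner A to the LUMO of partner B at B3LYP-D3(BJ)/def2-SVP, 4.8 eV.

That leaves the energies. Unless something else is named, an energy here is a free energy (low modes after Grimme, 1 M) at ωB97M-V/def2-TZVP on geometries from B3LYP-D3(BJ)/def2-SVP in the gas phase, and a barrier is counted from the complex of the two partners. Next comes the price of reaching the saddle-point geometry: the electronic distortion energy of partner B at B3LYP-D3(BJ)/def2-SVP in the gas phase, 10.5 kcal/mol, is smaller than that of partner A, 13.7 kcal/mol. The 13.7 kcal/mol of electronic energy to distort partner A, the 10.5 kcal/mol of electronic energy to distort partner B and the electronic interaction energy of -12.8 kcal/mol between them add up to the barrier of 11.4 kcal/mol in electronic energy above the separated molecules at B3LYP-D3(BJ)/def2-SVP in the gas phase. Across the whole step the calculation has a -33.8 kcal/mol reaction energy in free energy (low modes after Grimme, 1 M) between the minima at the two ends of the path at ωB97M-V/def2-TZVP//B3LYP-D3(BJ)/def2-SVP in the gas phase. The height of the pass itself comes out as a 30.7 kcal/mol barrier in free energy (low modes after Grimme, 1 M) above the complex of the two partners at ωB97M-V/def2-TZVP//B3LYP-D3(BJ)/def2-SVP in the gas phase. The blind forecast of 25.0 kcal/mol for the barrier in free energy (low modes after Grimme, 1 M) above the complex of the two partners at ωB97M-V/def2-TZVP//B3LYP-D3(BJ)/def2-SVP in the gas phase was 5.7 kcal/mol too low.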